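How high is the barrier for `C[C@@H:7]1[C:6](Br)=[CH:3][CH2:2][S:9]1(=O)=O>>C/[CH:7]=[C:6](/Br)[CH:3]=[CH2:2].O=[S:9]=O`, and what does its saddle point look like?

The forecaster reasoned that both carbon-sulfur bonds should loosen in one concerted event. Before we follow that thought, let us read the drawing slowly. The molecule on the left is a five-membered ring. Sulfur S9 carries two oxygens and sits between C7 and C2. C7 bears a methyl group, C6 bears the bromine, and C2 is a plain methylene end. The double bond of the ring joins C6 and C3.

As drawn, from left to right, this step is a cheletropic loss of sulfur dioxide from a 3-sulfolene to a diene.

Two bonds break, C7-S9 and C2-S9. C7-C6 rises to a double bond, C3-C2 rises to a double bond, and C6-C3 drops to a single bond. Sulfur leaves with both of its oxygens as `O=S=O`, and the carbon chain becomes the diene `C=C/C(Br)=C\C`.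

Now take the forecast a piece at a time. The forecaster reasoned that the methyl group makes C7 secondary and should weaken C7-S9. It thought this bond would be more willing to stretch. The methyl group was also thought to stabilize any partial radical or allylic character at C7. The bromine on C6 was thought to help through its polarizability and to hurt through inductive withdrawal. The forecaster expected these two effects to nearly cancel. The barrier should then sit close to that of the unsubstituted ring, perhaps a touch under it on account of the methyl group.

The forecaster argued that two different ring carbons should give unequal stretching. C7-S9 was expected to stretch further than C2-S9, and C2-S9 should stay closer to its starting geometry. The forecaster pictured both bonds as partly broken, with neither fully separated. The diene should be only partly developed at the top of the path. The forecaster concluded that the transition state would be central.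

Now we can open the calculation, one question at a time. Along the path the bonds change in one stage.

Begin with the lengths. For the bond at the methyl-bearing carbon, the optimised structures give a C7-S9 distance of 1.87 Å at the reactant end of the path and a C7-S9 distance of 2.25 Å at the transition state. The forecast of 2.55 Å for C7-S9 is 0.30 Å longer than the calculated value.

The bond at the methylene end comes next, with a C2-S9 distance of 1.84 Å at the reactant end of the path and a C2-S9 distance of 2.46 Å at the transition state. The forecast of 2.35 Å for C2-S9 is 0.11 Å shorter than the calculated value and counts as a hit. But the forecast that C7-S9 would stretch further than C2-S9 does not hold.

A second measure helps from here on: bond orders are Wiberg bond orders in the IAO basis and charges are IAO charges, at B3LYP-D3(BJ)/def2-SVP. How far have the bonds come? The two bonds to sulfur stand at a bond order of 0.38 for C7-S9 at the transition state and a bond order of 0.28 for C2-S9. Along the carbon chain the calculation finds a bond order of 1.30 for C7-C6, a bond order of 1.46 for C6-C3 and a bond order of 1.44 for C3-C2. C7-S9 has made 50% of its change in bond order, and C2-S9 has made 63% of its change in bond order. On average the two breaking bonds stand at 56% of their change in bond order. The blind forecast that the transition state would be central holds: this is a central transition state.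

The charges are worth a look as well. Sulfur shows a charge of 1.90 e on S9 at the reactant end of the path and a charge of 1.50 e on S9 at the transition state. The methyl-bearing carbon shows a charge of -0.28 e on C7 at the reactant end of the path and a charge of -0.18 e on C7 at the transition state, and the methylene end shows a charge of -0.44 e on C2 at the reactant end of the path and a charge of -0.30 e on C2 at the transition state.

That leaves the energies, and first we must fix how they are counted: the level is ωB97M-V/def2-TZVP//B3LYP-D3(BJ)/def2-SVP in the gas phase and the energies are given in free energy (low modes after Grimme, 1 M), unless something else is named; a barrier is counted from the minimum at the reactant end of the path. The overall balance of the step comes out as an 8.5 kcal/mol reaction energy in free energy (low modes after Grimme, 1 M) between the minima at the two ends of the path at ωB97M-V/def2-TZVP//B3LYP-D3(BJ)/def2-SVP in the gas phase.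

You may also ask about the surroundings. Going from the gas phase to the SMD (solvation model based on density) continuum model of acetonitrile at B3LYP-D3(BJ)/def2-SVP, in electronic energy, moves the barrier, counted from the reactant at its lowest located minimum, by 0.8 kcal/mol, which counts as about the same. Going from the gas phase to the SMD (solvation model based on density) continuum model of toluene at B3LYP-D3(BJ)/def2-SVP, in electronic energy, moves the barrier, counted from the reactant at its lowest located minimum, by 0.4 kcal/mol, which counts as about the same.

Finally, the height you asked about. In the calculation, keeping the structures of the saddle point and of the minima on both sides as B3LYP-D3(BJ)/def2-SVP gave them, the barrier in free energy (low modes after Grimme, 1 M) above the minimum at the reactant end of the path in the gas phase is 20.9 kcal/mol at B3LYP-D3(BJ)/def2-SVP, 23.5 kcal/mol at B3LYP/6-31G(d), 28.7 kcal/mol at PBE0-D3(BJ)/def2-SVP, 35.7 kcal/mol at ωB97X-D/def2-TZVP and 35.8 kcal/mol at ωB97M-V/def2-TZVP. The blind forecast of 31.0 kcal/mol for the barrier in free energy (low modes after Grimme, 1 M) above the minimum at the reactant end of the path at ωB97M-V/def2-TZVP//B3LYP-D3(BJ)/def2-SVP in the gas phase lies 4.8 kcal/mol under the calculated value.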